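Reading the groups off `C[Si](C)(C)Oc1ccc[c:4](-[c:8]2[n:2][o:6][c:1](=O)[o:9]2)c1>>C[Si](C)(C)Oc1ccc[c:4]([N:2]=[C:8]=[O:9])c1.O=[C:1]=[O:6]`: C4 is a carbon of a benzene ring, and it carries C8, a carbon of the heterocycle. The one further substituent on the benzene ring is a trimethylsilyloxy group, joined through its oxygen to the ring carbon meta to C4, with one unsubstituted ring carbon between them. Both ring carbons next to C4 bear hydrogen alone. The silicon group therefore sits on no reacting atom and on no neighbour of one. The heterocycle counts five ring atoms: two carbons, two oxygens and one nitrogen. Going round it from C8, the path runs to N2, then O6, then C1, then O9, and back to C8. N2 bears no substituent. C1 bears a carbonyl oxygen that carries no label and stays on C1 throughout. The step drawn here, read from left to right, is a loss of carbon dioxide from a dioxazolone to an isocyanate (the Lossen type).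

On the right stand the isocyanate `C[Si](C)(C)Oc1ccc[c:4]([N:2]=[C:8]=[O:9])c1` and carbon dioxide `O=[C:1]=[O:6]`. One bond forms, C4-N2. Three bonds break in the same step: C4-C8, N2-O6 and C1-O9. Cutting N2-O6 and C1-O9 opens the heterocycle at two places, so it falls into two pieces. One piece holds N2, C8 and O9, and it stays with the aryl group. The other holds C1, O6 and the carbonyl oxygen, and it leaves as the small molecule. C8-O9 rises to a double bond, and O6-C1 rises to a double bond.

Atom by atom, the partners work out like this. C4 keeps its two ring neighbours and swaps C8 for N2 as its third partner. N2 has two partners on both sides: C8 stays, and C4 takes the place of O6. C8 starts with C4, N2 and O9 and ends with N2 and O9 alone. O9 starts between C8 and C1 and ends as the terminal oxygen on C8. O6 starts between N2 and C1 and ends as a terminal oxygen on C1. C1 has three oxygens around it on the left and two on the right. The trimethylsilyloxy group stands in the product where it stood in the reactant, meta to C4, which now bears N2.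

How far a bond has come means the share that it has made of its change in Wiberg bond order between the path's two ends; energies are electronic, at B3LYP-D3(BJ)/def2-SVP, in the gas phase, counted from the minimum at the reactant end of the path. The step has a barrier of 42.4 kcal/mol and a reaction energy of -43.4 kcal/mol. The saddle point has C4-N2 at 2.14 Å (bond order 0.18), C4-C8 at 1.53 Å (bond order 0.84), N2-O6 at 1.95 Å (bond order 0.34) and C1-O9 at 2.08 Å (bond order 0.23). On the mean the four forming and breaking bonds have come 45% of their way at the saddle point; the 65 steps of its class computed alike show a median of 45%, eight of ten between 44% and 46%: this step lies at that median. These steps split at their median reaction energy, -46.0 kcal/mol: the more downhill half has its saddle points at a median of 45%, the other half at 46%: within a point of each other: in this class the two halves do not part; this step is of the less downhill half. Over 87 classes computed alike the classes' saddle points lie at a median of 27% in the most downhill third of the classes, by their median reaction energies (-107.9 kcal/mol to -31.5 kcal/mol), of 39% in the middle third and of 51% in the third at the uphill end (-9.5 kcal/mol to +39.7 kcal/mol); this step's class, at -46.0 kcal/mol, stands in the first third; for related steps textbooks know this direction, the more downhill the earlier the saddle point, as the Hammond postulate. A next step of this step's class has one point to allow for around the class's median: eight of ten or more of its steps keep within that.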